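Look at the groups on the reacting atoms in `[CH3:3][OH:1].FC(F)[C:7](c1ccccn1)=[O:6]>>[CH2:3]=[O:1].FC(F)[C@@H:7](c1ccccn1)[OH:6]`. What sits on C3? Two unnamed hydrogens, the hydrogen H3 and the oxygen O1, and O1 in turn carries H1: the molecule `[CH3:3][OH:1]` is methanol. And on the other partner? The molecule `FC(F)[C:7](c1ccccn1)=[O:6]` is a ketone, with its carbonyl carbon C7 double-bonded to O6. Besides O6, C7 carries two groups: a difluoromethyl group and a pyridine ring. That ring has six ring atoms, five carbons and one nitrogen. It is attached through the carbon next to its nitrogen, so the nitrogen stands two bonds away from C7. The carbon of the other group, also joined to C7, bears two fluorines and one hydrogen. The step drawn here, read from left to right, is an uncatalysed transfer of two hydrogens from an alcohol to a carbonyl group.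

Which bonds have to change? Read across to the two products, `[CH2:3]=[O:1]` and `FC(F)[C@@H:7](c1ccccn1)[OH:6]`, and follow the labels. Where does H3 end up? On C7: H3-C3 breaks and H3-C7 forms, and this hydrogen passes from one carbon to another. Where does H1 end up? On O6: O1-H1 breaks and H1-O6 forms, and this hydrogen passes from one oxygen to another. You count two bonds that form and two that break, and all four of them involve a hydrogen. What about the two carbon-oxygen bonds? C3-O1 rises to a double bond, which makes the first product formaldehyde, with the two unnamed hydrogens still on C3. C7-O6 drops to a single bond, which makes O6 the oxygen of a hydroxyl group in the second product. What has become of C7? It now bears four different groups: H3, that hydroxyl group, the difluoromethyl group and the pyridine ring. It is a stereocentre, drawn here with one configuration. Both groups that sat on C7 in the ketone are still attached to it in the alcohol, and every species on both sides of the arrow is drawn neutral.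

At B3LYP-D3(BJ)/def2-SVP in the gas phase: electronic energies, counted from the complex of the two partners; a bond's progress is the share made of its change in Wiberg bond order between the path's two ends. The barrier comes to 31.4 kcal/mol, the reaction energy to +2.0 kcal/mol. The saddle point has H3-C7 at 1.33 Å (bond order 0.46), H1-O6 at 1.19 Å (bond order 0.44), H3-C3 at 1.34 Å (bond order 0.46) and O1-H1 at 1.19 Å (bond order 0.43). There the four forming and breaking bonds have come 51% of their way on the mean; in its class, 125 steps computed alike, the median is 51% and eight of ten lie between 48% and 53%: this step lies inside that span. These steps split at their median reaction energy, +6.0 kcal/mol: the less uphill half has its saddle points at a median of 50%, the other half at 52%: in this class the bonds have come less far at the saddle points of the less uphill steps; this step is of the less uphill half. The 159 classes computed alike, cut in three by their median reaction energies: in the most downhill third (-108.0 kcal/mol to -34.6 kcal/mol) the classes' saddle points lie at a median of 26%, in the middle third at 39%, in the third at the uphill end (-9.5 kcal/mol to +38.3 kcal/mol) at 51%; this step's class, at +6.0 kcal/mol, is of the last third; for related steps textbooks know this direction, the more downhill the earlier the saddle point, as the Hammond postulate. Eight of ten or more of the steps of this step's class keep within 3 points of its median; allow for as much on a next step of the class; less far the less uphill that next step is.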